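`Fc1ccc([C:2]#[N+:7][O-:6])cc1.C/[CH:8]=[CH:5]/Br`

C2-C5 and O6-C8 have to form, and those are the two new bonds. C5-C8 drops to a single bond, C2-N7 goes from triple to double as drawn, and O6-N7 is drawn single on both sides. Nothing is drawn as breaking outright. Bromo version for the atom map: `Fc1ccc([C:2]#[N+:7][O-:6])cc1.C/[CH:8]=[CH:5]/Br>>C[C@@H:8]1[O:6][N:7]=[C:2](c2ccc(F)cc2)[C@H:5]1Br`. C2, N7 and O6 all sit in `[O-:6][N+:7]#[C:2]c1ccc(F)cc1`, the partner shared by the whole series, with the fluorinated benzene ring on C2. C5 and C8 are the two carbons of the double bond in the other partner. At the transition state the reacting atoms form a ring of five atoms, in all four members. The drawn product keeps that ring: C2, N7, O6, C8 and C5 in a closed loop, with C2 and N7 now doubly bonded, as in `C[C@@H]1ON=C(c2ccc(F)cc2)[C@H]1Br`.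

What differs? One thing, the group on C5, which is directly on a reacting atom. C8 has a methyl group in every member. The four varied partners are `C/[CH:8]=[CH:5]/Br`, `C/[CH:8]=[CH:5]/Cl`, `C/[CH:5]=[CH:8]/C` and `C/[CH:8]=[CH:5]/C=O`, named bromo, chloro, methyl and formyl. Sorting by the atom attached to C5 gives two pairs. Bromo and chloro put a halogen atom straight on C5, and methyl and formyl put a carbon there. Within the second pair, the formyl group brings its own carbon-oxygen double bond, attached to the carbon next to C5-C8 in the drawing. The methyl member has the same group on C5 and C8.

Open questions for these notes: how high is the barrier for each group, does it sort by those two pairs, and which other quantity moves along with it from member to member?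

Convention, written down once: the level is ωB97M-V/def2-TZVP//B3LYP-D3(BJ)/def2-SVP in the gas phase and the energies are given in electronic energy, unless something else is named; a barrier is counted from the separated molecules.

How high, then, is each climb? In rising order of the barrier in electronic energy above the separated molecules at ωB97M-V/def2-TZVP//B3LYP-D3(BJ)/def2-SVP in the gas phase: the formyl member, 10.3 kcal/mol; the bromo member, 14.3 kcal/mol, and the chloro member, 14.7 kcal/mol, and the methyl member, 14.7 kcal/mol, about the same. The series spans a range of 4.4 kcal/mol between the lowest and the highest value of the barrier in electronic energy above the separated molecules at ωB97M-V/def2-TZVP//B3LYP-D3(BJ)/def2-SVP in the gas phase in the series.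

What does the reaction energy do from member to member? In rising order of the reaction energy in electronic energy between the separate, relaxed molecules of the two sides at ωB97M-V/def2-TZVP//B3LYP-D3(BJ)/def2-SVP in the gas phase: the bromo member, -51.5 kcal/mol, and the methyl member, -51.1 kcal/mol, and the chloro member, -50.6 kcal/mol, about the same; the formyl member, -46.3 kcal/mol.

Next, a look inside the transition states, and for that a second convention: by bond order is meant the Wiberg bond order in the IAO basis, by charge the IAO charge, at B3LYP-D3(BJ)/def2-SVP.

Where on the path does the saddle point sit? The transition state is early in all four members. For the halogen pair, the two forming bonds have made 28% of their change in bond order on average at the transition state of the bromo member, and the two forming bonds have made 28% of their change in bond order on average at the transition state of the chloro member. For the other pair, the two forming bonds have made 26% of their change in bond order on average at the transition state of the methyl member, and the two forming bonds have made 30% of their change in bond order on average at the transition state of the formyl member.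

How evenly is that change shared between the two new bonds? In rising order of the synchronicity at the transition state: the methyl member, 0.86, and the bromo member, 0.90, and the chloro member, 0.90, about the same; the formyl member, 0.99. One particular point on the formyl group: at the transition state of the formyl member, O6-C8 and C2-C5 are about equally far along.

Now the charges, one atom at a time, starting with the carbon that bears the varied group. What does C5 carry? In rising order of the charge on C5 at the transition state: the bromo member, -0.23 e, and the formyl member, -0.23 e, about the same; the chloro member, -0.18 e; the methyl member, -0.15 e.

And C8, with its methyl group throughout? In rising order of the charge on C8 at the transition state: the chloro member, -0.08 e, and the methyl member, -0.08 e, and the bromo member, -0.07 e, about the same; the formyl member, -0.03 e.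

Over to the shared partner, which meets those two carbons through C2 and O6. At its carbon, the halogen pair shows 0.04 e on C2 at the transition state of the bromo member and 0.04 e on C2 at the transition state of the chloro member. The other pair shows 0.02 e on C2 at the transition state of the methyl member and 0.06 e on C2 at the transition state of the formyl member. At its oxygen, the halogen pair has -0.31 e on O6 at the transition state of the bromo member and -0.31 e on O6 at the transition state of the chloro member. The other pair has -0.32 e on O6 at the transition state of the methyl member and -0.31 e on O6 at the transition state of the formyl member.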